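`C[C:4]#[N+:6][CH2-:2].C[C:3](C1CC1)=[CH2:7]>>C[C:4]1=[N:6][CH2:2][CH2:7][C@:3]1(C)C1CC1`

`C[C:4]#[N+:6][CH2-:2].CCO[C:3](C)=[CH2:7]>>CCO[C@@:3]1(C)[C:4](C)=[N:6][CH2:2][CH2:7]1`

The two reactions drawn here belong to one class: read from left to right, each is a 1,3-dipolar cycloaddition of a nitrile ylide to an alkene.

Same in both: the partner is the nitrile ylide, drawn with a negative methylene carbon C2 on a positive nitrogen N6, and N6 triply bonded to C4, which carries a methyl group. The alkene in each case has a methylene end, C7, double-bonded to C3, and C3 carries a methyl group. Two bonds form, C4-C3 and C2-C7, in the cyclopropyl member and the ethoxy member alike. Nothing is drawn as breaking outright: C3-C7 drops to a single bond, and the link between C4 and N6 goes from triple to double. The one change is the second group on C3. In the cyclopropyl member it is a cyclopropyl ring, joined through one of its carbons; in the ethoxy member it is an ethoxy group, joined through its oxygen. Either way the group sits directly on C3, an atom that gains a bond. Each product is neutral and holds a five-membered ring with one nitrogen. Going round it: C4, N6, C2, C7, C3. C4 keeps its methyl group outside the ring, and C3 ends up with four single bonds: to C4, C7, its methyl group and the changed group.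

Electronic energy and the gas phase apply to every barrier here; both levels use one set of geometries, optimised at B3LYP-D3(BJ)/def2-SVP; either member's barrier starts from the separated molecules; which barrier is the lower is said only for gaps over 1.0 kcal/mol. The barriers at M06-2X/def2-TZVP are 8.8 kcal/mol for the cyclopropyl member and 12.2 kcal/mol for the ethoxy member; between the two lies a gap of 3.4 kcal/mol, the cyclopropyl member being the lower. At ωB97M-V/def2-TZVP, the cyclopropyl member has a barrier of 8.3 kcal/mol and the ethoxy member one of 11.8 kcal/mol; the gap is 3.5 kcal/mol, and the lower barrier is the cyclopropyl member's. The barriers move by -0.5 kcal/mol for the cyclopropyl member and by -0.4 kcal/mol for the ethoxy member between M06-2X/def2-TZVP and ωB97M-V/def2-TZVP; with its sign, as the ethoxy member's barrier less the cyclopropyl member's, the gap reads +3.4 kcal/mol and then +3.5 kcal/mol: a move of 0.1 kcal/mol. Over 72 counted pairs, made of 93 reactions of this class, 0.3 kcal/mol is the median size of a barrier's move and 0.2 kcal/mol that of a gap's; eight of ten gaps move by 0.4 kcal/mol or less; 62 of the pairs have a gap that is called at M06-2X/def2-TZVP: at ωB97M-V/def2-TZVP the order is kept in 59 of these, turned round in none and too close to call in 3; this pair is among those counted. For a further pair of this class, what the gap is at M06-2X/def2-TZVP serves as the estimate at ωB97M-V/def2-TZVP, and eight of ten stay within 0.4 kcal/mol of that; against a gap's 0.2 kcal/mol, a barrier's own median move is 0.3 kcal/mol: more, but not twice as much; none of these numbers says how accurate either level is. For this pair the gap's move is 0.1 kcal/mol: within the 0.4 kcal/mol that covers eight cases of ten; the cyclopropyl member has the lower barrier at M06-2X/def2-TZVP and at ωB97M-V/def2-TZVP alike: the order holds.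

How often such an estimate holds was counted on some computed cases of the class; for further cases it may hold less often.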